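How far does the barrier of a ring closure move when the group on the closing carbon is exchanged? The open chain `C/[C:8](=[N:2]\C1CC1)[N-:5][N+:3]#[C:9]C1OCCO1` carries a 1,3-dioxolan-2-yl group on C9, and `C/[C:8](=[N:2]\C1CC1)[N-:5][N+:3]#[C:9]c1ccccc1Cl` carries a 2-chlorophenyl group at that same position. Everything else in the two chains is identical. C8 bears a methyl group and a double bond to N2, N2 bears the cyclopropyl ring, and C8 is also joined to N5, the negatively charged nitrogen. N5 is joined to the positively charged N3, and C9-N3 is drawn as a triple bond. The reaction of the first chain is drawn as `C/[C:8](=[N:2]\C1CC1)[N-:5][N+:3]#[C:9]C1OCCO1>>C[c:8]1[n:2](C2CC2)[c:9](C2OCCO2)[n:3][n:5]1`. C9-N2 forms, and the product `C[c:8]1[n:5][n:3][c:9](C2OCCO2)[n:2]1C1CC1` has a five-membered ring. As drawn, C8-N2 drops to a single bond, C9-N3 drops to a double bond and N5-C8 rises to a double bond. The exchanged group sits directly on C9, an atom that gains a bond.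

Three questions are open. How high is the barrier in each member? How long is the new bond at the transition state? What charge do its two end atoms carry there?

Unless something else is named, an energy here is an electronic energy at ωB97M-V/def2-TZVP on geometries from B3LYP-D3(BJ)/def2-SVP in the gas phase and a barrier is counted from the reactant at its lowest located minimum. The 1,3-dioxolan-2-yl member has a barrier of 5.8 kcal/mol in electronic energy above the reactant at its lowest located minimum at ωB97M-V/def2-TZVP//B3LYP-D3(BJ)/def2-SVP in the gas phase for the 1,3-dioxolan-2-yl member. The 2-chlorophenyl member has a barrier of 4.8 kcal/mol in electronic energy above the reactant at its lowest located minimum at ωB97M-V/def2-TZVP//B3LYP-D3(BJ)/def2-SVP in the gas phase for the 2-chlorophenyl member. Set side by side, the barrier in electronic energy above the reactant at its lowest located minimum at ωB97M-V/def2-TZVP//B3LYP-D3(BJ)/def2-SVP in the gas phase of the 1,3-dioxolan-2-yl member lies 1.1 kcal/mol above that of the 2-chlorophenyl member.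

The transition states come next, beginning with the one bond that joins the chain ends. The optimised structures have a C9-N2 distance of 2.44 Å at the transition state of the 1,3-dioxolan-2-yl member and a C9-N2 distance of 2.41 Å at the transition state of the 2-chlorophenyl member. The charges on its end atoms are defined as follows: bond orders are Wiberg bond orders in the IAO basis and charges are IAO charges, at B3LYP-D3(BJ)/def2-SVP. C9 holds the exchanged group, and the charge on C9 at the transition state of the 2-chlorophenyl member, 0.13 e, is more positive than that at the transition state of the 1,3-dioxolan-2-yl member, 0.02 e. At the other end of the new bond stand N2 with a charge of -0.31 e at the transition state of the 1,3-dioxolan-2-yl member and N2 with a charge of -0.33 e at the transition state of the 2-chlorophenyl member. As for the position on the path, the transition state is early in both members.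

Each member ends at its ring product, and the reaction energy in electronic energy between the reactant and the product, each at its lowest located minimum at ωB97M-V/def2-TZVP//B3LYP-D3(BJ)/def2-SVP in the gas phase for the 1,3-dioxolan-2-yl member, -64.7 kcal/mol, is lower than that for the 2-chlorophenyl member, -62.9 kcal/mol. Returning to the barriers, the barrier in electronic energy above the reactant at its lowest located minimum at B3LYP-D3(BJ)/def2-SVP in the gas phase for the 2-chlorophenyl member, 5.9 kcal/mol, and that for the 1,3-dioxolan-2-yl member, 6.8 kcal/mol, are about the same.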